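Bonds to make and break in `C[O:1][CH2:7][C:2]1(O)O[O:8]1>>C[O:1][C:2]1(O)O[O:8][CH2:7]1`: C2-O1 and C7-O8 form, C2-O8 and C7-O1 break. A class here gathers steps in which the same bonds change; in this step two carbon-oxygen bonds form and two carbon-oxygen bonds break; its fellow members are steps that start from one molecule, from two public data sets, recomputed here. Membership goes by the changing bonds and by which of them share an atom, not by what else the molecule bears; the largest member has 9 non-hydrogen atoms.

The reactant `C[O:1][CH2:7][C:2]1(O)O[O:8]1` is a dioxirane, a three-membered ring of C2, O8 and one unlabelled oxygen, with those two oxygens bonded to each other. C2 is the one carbon of that ring, and outside the ring it bears a hydroxyl group and C7. C7 is a methylene carbon, bonded to C2 and to O1. O1 is an ether oxygen between C7 and a methyl group. O8 has two neighbours, C2 and the unlabelled oxygen, and bears no hydrogen. Neither molecule carries a formal charge. Each of the four reacting atoms takes part in two of the changing bonds: C2 and C7 each have one to form and one to break, and O1 and O8 likewise. The product `C[O:1][C:2]1(O)[CH2:7][O:8]O1` has a new four-membered ring made of C2, C7, O8 and the unlabelled oxygen. C2 now bears the methoxy group through O1 along with its hydroxyl group, and C7, a ring methylene, now bears O8.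

One level throughout, B3LYP-D3(BJ)/def2-SVP, geometries and harmonic frequencies included; 298.15 K, an ideal gas at 1 atm; in this class one molecule passes through the saddle point; each barrier is taken from the minimum at the reactant end of the path. To the electronic barrier are added the changes in zero-point energy and thermal enthalpy and the entropy term, which is minus the temperature times the change in entropy. This step's barrier is 78.0 kcal/mol in electronic energy and 75.1 kcal/mol in free energy: a correction of -2.9 kcal/mol. Taken alone the entropy term amounts to -0.2 kcal/mol; with one molecule, translation is kept and rotation nearly so, and what changes is vibration. Over 127 counted steps of the class: a median correction of -3.5 kcal/mol, -4.9 kcal/mol to -2.6 kcal/mol for four in five; this step's correction lies inside that range. The rule to carry over: electronic barrier less 3.5 kcal/mol gives the barrier in free energy, within 1.4 kcal/mol for at least four in five counted steps. Tried on this step: 78.0 kcal/mol with 3.5 kcal/mol taken off comes to 74.5 kcal/mol; the calculation gives 75.1 kcal/mol: 0.6 kcal/mol off, inside the margin.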